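The bonds to be made and broken are read from the labelled reaction `C[C:8]1(C)[CH:7]=[C:3](c2ccc([N+](=O)[O-])cc2)[CH:5]=[CH:1][S:6]1>>C[C:8](C)=[CH:7]/[C:3](c1ccc([N+](=O)[O-])cc1)=[CH:5]\[CH:1]=[S:6]`. The step drawn here, read from left to right, is a six-electron ring opening of a 2H-thiopyran, in which the bond from sulfur to the saturated ring carbon breaks, to an open-chain thiocarbonyl compound with a cis middle double bond. One bond breaks, S6-C8, and the six-membered ring of the reactant opens at that point. No two atoms that stand apart in the reactant become bonded in the product; what is new there are double bonds between atoms already joined. The reactant is a cyclic thioether, a ring of one sulfur and five carbons holding a diene unit, with C8 as its saturated carbon. The product is an open chain of the same six atoms, a thioaldehyde whose double bonds alternate with single bonds along the chain. Each side is one neutral molecule, and the two are isomers. S6-C1 rises to a double bond, giving the thiocarbonyl group at one end of the chain. C8-C7 rises to a double bond at the other end of the chain. C3-C5 rises to a double bond in the middle of the chain. C7-C3 drops to a single bond, and C5-C1 drops to a single bond. C8 carries two methyl groups. C3 carries a para-nitrophenyl group. C7, C5 and C1 carry one hydrogen each. S6 carries no substituent on either side. Energies, geometries and harmonic frequencies alike come from B3LYP-D3(BJ)/def2-SVP, gas phase; each reaction energy is the difference between the reactant and the product, each at its lowest located minimum: what the product side has, less what the reactant side has; in this class one molecule becomes another; free energies are for ideal gases at 298.15 K, each species at 1 atm. In electronic energy the reaction energy is 15.4 kcal/mol, in free energy 12.5 kcal/mol: this step's correction comes to -2.9 kcal/mol. This correction is made of -0.3 kcal/mol in zero-point energy and thermal enthalpy and -2.6 kcal/mol in the entropy term. Leaving the class aside and counting all 14,077 computed steps in which one molecule becomes another, none larger than 26 non-hydrogen atoms, the median of the corrections is 0.0 kcal/mol and four in five fall between -1.7 kcal/mol and +2.8 kcal/mol; so a step of no known class is estimated by its electronic reaction energy unchanged, with 2.8 kcal/mol as the margin. Counting this class alone, 290 steps give a median correction of -2.8 kcal/mol, four in five between -3.5 kcal/mol and -2.0 kcal/mol; this step lies inside that range. For a further step of the class: take 2.8 kcal/mol off its electronic reaction energy to obtain the one in free energy; margin 0.8 kcal/mol, as far as that range reaches from the median; such a margin covers the correction alone and says nothing of how accurate either reaction energy is. Worked on this step, the rule by the count of molecules keeps 15.4 kcal/mol; computed: 12.5 kcal/mol; 2.9 kcal/mol apart, outside the count's margin of 2.8 kcal/mol. By the class's rule the estimate is 15.4 kcal/mol less 2.8 kcal/mol, or 12.6 kcal/mol: a gap of 0.1 kcal/mol to the computed 12.5 kcal/mol, inside that rule's margin of 0.8 kcal/mol; here the class's rule comes nearer.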